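Question: for the addition of `[CH2:7]=[CH:4][N+](=O)[O-]` to `[CH2:8]=[CH:3][C:9](=[CH2:6])OC(C)=O`, how high is the barrier, and how does the number depend on the level at which the energy is evaluated?

The bonds change in a ring of six reacting atoms at the saddle point: C8, C3, C9, C6, C7 and C4. Four of them belong to the diene `CC(=O)O[C:9]([CH:3]=[CH2:8])=[CH2:6]`, in which C9 carries the acetoxy group and lies between C3 and the methylene end C6, while C8 is the other methylene end. The remaining two belong to `O=[N+]([O-])[CH:4]=[CH2:7]`, where C4 bears the nitro group and C7 is a methylene end. Reading the product `CC(=O)O[C:9]1=[CH:3][CH2:8][C@@H:4]([N+](=O)[O-])[CH2:7][CH2:6]1` against these, two new bonds form, C8-C4 and C6-C7. C8-C3, C9-C6 and C4-C7 each drop to a single bond, and C3-C9 rises to a double bond. The nitro-bearing carbon C4 is thus joined to C8, the diene end remote from the acetoxy group. The saddle point treated here is the exo one.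

All stationary points, the saddle point and the minima on both sides, were optimised at B3LYP-D3(BJ)/def2-SVP in the gas phase; every further level is a single point on those structures. What does the climb cost at the geometry's own level, and what does each further level make of it?

A convention is needed before any energy: barriers are counted from the separated molecules; unless something else is named they are given in electronic energy, in the gas phase, at B3LYP-D3(BJ)/def2-SVP. For the geometry's own level the calculation finds a barrier in electronic energy above the separated molecules at B3LYP-D3(BJ)/def2-SVP in the gas phase that comes to 6.2 kcal/mol. The reaction energy belonging to it is a -51.9 kcal/mol reaction energy in electronic energy between the separate, relaxed molecules of the two sides at B3LYP-D3(BJ)/def2-SVP in the gas phase.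

Next comes the level whose name differs only in the missing dispersion term. There the result is a barrier in electronic energy above the separated molecules at B3LYP/def2-SVP//B3LYP-D3(BJ)/def2-SVP in the gas phase that comes to 15.4 kcal/mol. Set against the starting value, in electronic energy in the gas phase, the change from B3LYP-D3(BJ)/def2-SVP to B3LYP/def2-SVP//B3LYP-D3(BJ)/def2-SVP raises the barrier, counted from the separated molecules, by 9.2 kcal/mol.

The third level yields a barrier in electronic energy above the separated molecules at M06-2X/6-311+G(d,p)//B3LYP-D3(BJ)/def2-SVP in the gas phase that comes to 10.0 kcal/mol. Here, in electronic energy in the gas phase, the change from B3LYP-D3(BJ)/def2-SVP to M06-2X/6-311+G(d,p)//B3LYP-D3(BJ)/def2-SVP raises the barrier, counted from the separated molecules, by 3.8 kcal/mol.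

The fourth level has a barrier in electronic energy above the separated molecules at PBE0-D3(BJ)/def2-TZVP//B3LYP-D3(BJ)/def2-SVP in the gas phase that comes to 6.8 kcal/mol. For this pair, in electronic energy in the gas phase, the change from B3LYP-D3(BJ)/def2-SVP to PBE0-D3(BJ)/def2-TZVP//B3LYP-D3(BJ)/def2-SVP moves the barrier, counted from the separated molecules, by 0.6 kcal/mol, which counts as about the same.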